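`FC(F)(F)[C:9]1=[C:5](C(F)(F)F)[C@@:4]2(c3ccoc3)O[C@@H:6]1[CH:8]=[CH:2]2>>FC(F)(F)[C:9]#[C:5]C(F)(F)F.c1cc(-[c:4]2o[cH:6][cH:8][cH:2]2)co1`

`FC(F)(F)[C:9]1=[C:5](C(F)(F)F)[C@@H:4]2O[C@H:6]1[CH:8]=[CH:2]2>>FC(F)(F)[C:9]#[C:5]C(F)(F)F.o1[cH:4][cH:2][cH:8][cH:6]1`

As drawn, from left to right, either reaction is a retro-Diels-Alder loss of an alkyne from a 7-oxanorbornadiene to a furan.

Same in both: the bicyclic skeleton and everything that happens to it. C4 and C6 are the bridgeheads, and three bridges join them: the oxygen, the C2-C8 alkene with a hydrogen on each carbon, and the C5-C9 alkene with a trifluoromethyl group on each carbon. Two bonds break, C4-C5 and C6-C9. No bond forms between atoms that started apart; the rest of the change is in bonds already there. C9-C5 rises to a triple bond, and that is the alkyne. C4-C2 rises to a double bond, C8-C6 rises to a double bond, and C2-C8 drops to a single bond. The oxygen stays on C4 and C6, so the five-membered ring of the oxygen, C4, C2, C8 and C6 stays whole and becomes the furan.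

One group is changed, the one on C4. The 3-furyl member has a furan ring there, attached through the ring carbon at its three position. The hydrogen member has a plain hydrogen. Either way, the group sits directly on a reacting atom, the bridgehead whose bond to C5 breaks. C6 carries a hydrogen in both.

Both members give the same alkyne, with its trifluoromethyl groups on C9 and C5. The second product of the hydrogen member is unsubstituted furan. That of the 3-furyl member is a bifuran: C4, next to the ring oxygen, stays bonded to the furan ring it carried.

At 1.0 kcal/mol or less a gap counts as too close to call; for either member a barrier is the height above the reactant at its lowest located minimum; no structure is optimised anew for the other kind of energy: geometries and harmonic frequencies are those of B3LYP-D3(BJ)/def2-SVP; the level and the medium stay the same throughout: B3LYP-D3(BJ)/def2-SVP, in the gas phase; the free energies are for 298.15 K, each molecule taken as an ideal gas at 1 atm.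

The barriers in electronic energy are 28.4 kcal/mol for the 3-furyl member and 32.3 kcal/mol for the hydrogen member, a gap of 3.9 kcal/mol with the 3-furyl member as the lower.

The 3-furyl member comes to a barrier of 25.4 kcal/mol in free energy, the hydrogen member to one of 29.6 kcal/mol: the 3-furyl member has the lower one, by 4.2 kcal/mol.

From electronic energy to free energy the 3-furyl member's barrier moves by -3.0 kcal/mol and the hydrogen member's by -2.7 kcal/mol; the gap between the two, counted as the hydrogen member's barrier less the 3-furyl member's, changes from +3.9 kcal/mol to +4.2 kcal/mol, by 0.3 kcal/mol.

Over 202 counted pairs, made of 157 reactions of this class, the median size of a barrier's move is 3.7 kcal/mol, that of a gap's move 0.2 kcal/mol; 0.5 kcal/mol or less holds for eight of ten gaps; 95 of the pairs have a gap that is called in electronic energy: in free energy the order is kept in 82 of these, turned round in none and too close to call in 13; the count holds this pair too.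

Should a further pair of this class come up, the estimate of the gap in free energy is the gap in electronic energy, to within 0.5 kcal/mol in eight cases of ten; a single barrier is another matter: its median move, 3.7 kcal/mol, is at least twice the gap's, 0.2 kcal/mol; what is counted is how the change of the kind of energy carries through a pair, not the error of the harmonic treatment.

Worked on this pair: a move of 0.3 kcal/mol, within the 0.5 kcal/mol that eight of ten keep; the order of the two holds, with the 3-furyl member the lower in electronic energy as in free energy.

How often such an estimate holds was counted on some computed cases of the class; for further cases it may hold less often.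

Outside that comparison, on the same geometries, the more reliable ωB97M-V/def2-TZVP gives electronic barriers of 35.7 kcal/mol for the 3-furyl member and 37.9 kcal/mol for the hydrogen member.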